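Student: How high is the barrier for this step, and what does its transition state look like?

Tutor: Let us begin with what the forecaster could see. It had the structures, the bonds that change, the level, the medium and the question, and it could see no number from the calculation. So we start where it started, with the drawing. The step as drawn is `C[N+:3](=[CH2:1])[N-:7]C(=O)C(F)(F)F.N#CC[CH:8]=[CH2:6]>>C[N:3]1[CH2:1][C@@H:8](CC#N)[CH2:6][N:7]1C(=O)C(F)(F)F`. As drawn, from left to right, this step is a 1,3-dipolar cycloaddition of an azomethine imine to an alkene. To keep the two molecules apart, partner A is `[CH2:1]=[N+:3](C)[N-:7]C(=O)C(F)(F)F`, which bears C1, N3 and N7, and partner B is `[CH2:6]=[CH:8]CC#N`, which bears C6 and C8.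

Read the drawing slowly, atom by atom. In partner A, C1 is a methylene carbon with a double bond to N3. N3 carries a methyl group and the formal positive charge. N3 is also bonded to N7, which carries the formal negative charge and the trifluoroacetyl group. Partner B is a terminal alkene. C6 is its bare methylene end, and C8 is the inner carbon that bears the cyanomethyl group. Two bonds form, C1-C8 and N7-C6. C1-N3 drops to a single bond, and C8-C6 drops to a single bond. The product `CN1C[C@@H](CC#N)CN1C(=O)C(F)(F)F` holds a five-membered ring, with the trifluoroacetyl group on one ring nitrogen and the methyl group on the other.

Now follow the forecaster's reasoning from that drawing alone. The forecaster reasoned that the trifluoroacetyl group on N7 drains electron density from partner A, and it reasoned that C1 is the most electron-poor site. It judged the alkene to be essentially unactivated. In the forecaster's view C8 should be the more nucleophilic end of that alkene, but that view is probably mistaken, as in such an alkene that end is usually the terminal carbon, C6. The forecaster expected C1-C8 to be the shorter of the two forming bonds at the saddle point. It expected N7-C6 to stay longer because it reasoned that the carbonyl shares the lone pair of N7. The forecaster expected both forming bonds to stay above single-bond lengths, and it concluded that the transition state would be central. For the height, the forecaster expected a barrier above that of an activated alkene.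

Now we turn to the calculation, and we take the geometry before any energy. What kind of point is the saddle point, and what kind of path runs through it? The calculation locates a structure with a single imaginary frequency of 349i cm-1, and along the path the bonds change in one stage.

How long are the two forming bonds there? The optimised transition state has a C1-C8 distance of 2.21 Å at the transition state. The forecast of 2.20 Å for C1-C8 turned out 0.01 Å too short, which counts as a hit. The other forming bond shows an N7-C6 distance of 2.21 Å. On this bond, the forecast of 2.38 Å for N7-C6 turned out 0.17 Å too long. For scale, the path ends with a C1-C8 distance of 1.54 Å at the product end of the path and an N7-C6 distance of 1.48 Å. In the vibration of that imaginary frequency, of the stretching of the two forming bonds in the imaginary mode, C1-C8 makes up 74%, and of the stretching of the two forming bonds in the imaginary mode, N7-C6 makes up 26%.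

Distances are one measure, and bond orders are another. How far have the bonds come? The charges are IAO charges and the bond orders are of Wiberg's kind, in the IAO basis, at B3LYP-D3(BJ)/def2-SVP. The new bonds appear with C1-C8 with a bond order of 0.37 at the transition state and N7-C6 with a bond order of 0.31. Of the two drawn double bonds, the calculation has C1-N3 with a bond order of 1.40 and C8-C6 with a bond order of 1.54. Measured against the whole path, C1-C8 has made 37% of its change in bond order, and N7-C6 has made 31% of its change in bond order. On average the two forming bonds stand at 34% of their change in bond order. The blind forecast that the transition state would be central does not hold: the transition state is early.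

That leaves the energies, which are the other part of your question. Unless something else is named, barriers are counted from the separated molecules and given in electronic energy, in the gas phase, at ωB97M-V/def2-TZVP//B3LYP-D3(BJ)/def2-SVP. The opening question is what it costs to bend each partner out of its relaxed shape. The electronic distortion energy of partner B at B3LYP-D3(BJ)/def2-SVP in the gas phase, 9.0 kcal/mol, is smaller than that of partner A, 15.3 kcal/mol. Against that stands an electronic interaction energy of -19.9 kcal/mol between the two distorted partners at the transition state at B3LYP-D3(BJ)/def2-SVP in the gas phase. For the step from end to end, the calculation arrives at a reaction energy that comes to -45.6 kcal/mol in electronic energy between the separate, relaxed molecules of the two sides at ωB97M-V/def2-TZVP//B3LYP-D3(BJ)/def2-SVP in the gas phase.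

Now for the height of the barrier, method by method. The barrier in electronic energy above the separated molecules in the gas phase, always with the saddle point and the minima on both sides as optimised at B3LYP-D3(BJ)/def2-SVP, comes to 4.3 kcal/mol at B3LYP-D3(BJ)/def2-SVP, 9.0 kcal/mol at M06-2X/6-311+G(d,p), 3.4 kcal/mol at PBE0-D3(BJ)/def2-SVP, 7.6 kcal/mol at PBE0-D3(BJ)/def2-TZVP and 11.2 kcal/mol at ωB97M-V/def2-TZVP. The blind forecast of 17.5 kcal/mol for the barrier in electronic energy above the separated molecules at ωB97M-V/def2-TZVP//B3LYP-D3(BJ)/def2-SVP in the gas phase turned out 6.3 kcal/mol too high.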